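`C=C[N:4]=[N+:2]=[N-:9].c1coc(C[C:1]#[CH:7])n1`

Take nothing on trust, and begin with the bonds. Two bonds have to form, N4-C7 and N9-C1, and the drawing marks none that has to break. The reaction as drawn is `C=C[N:4]=[N+:2]=[N-:9].c1coc(C[C:1]#[CH:7])n1>>C=C[n:4]1[n:2][n:9][c:1](Cc2ncco2)[cH:7]1`.

Read the left side with care. In the azide, N4 carries the vinyl group, N2 stands in the middle of the chain with the formal plus charge, and N9 closes the chain with the formal minus charge. In the alkyne, C7 carries a hydrogen and C1 carries a methylene group. That methylene group is attached to a five-membered ring with one oxygen and one nitrogen, at the ring carbon between those two atoms. The labels fix the pairing: N4, the nitrogen with the vinyl group, goes to C7, the carbon with the hydrogen, and N9 goes to C1. N2 stays joined to N4 and to N9, and C7 stays joined to C1, so a ring closes. The step drawn here, read from left to right, is a 1,3-dipolar cycloaddition of an azide to an alkyne.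

What these atoms do on the way is for the calculation to say. The setting, unless another is named: electronic energy, B3LYP-D3(BJ)/def2-SVP, the gas phase, with a barrier measured from the complex of the two partners. By bond order is meant the Wiberg bond order in the IAO basis.

How far apart do N4 and C7 stand, and N9 and C1, where the stretch opens? At 2% of the stretch of the path in which the bonds change, the electronic energy at B3LYP-D3(BJ)/def2-SVP in the gas phase is 12.6 kcal/mol above the complex of the two partners, with N4-C7 at 2.46 Å (bond order 0.07), N9-C1 at 2.55 Å (0.07).

Where does the transition state lie? The transition state comes at 31% of the stretch of the path in which the bonds change.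

And what separates N4 from C7, and N9 from C1, at that saddle point? At 31% of the stretch of the path in which the bonds change, the electronic energy at B3LYP-D3(BJ)/def2-SVP in the gas phase is 18.0 kcal/mol above the complex of the two partners, with N4-C7 at 2.21 Å (bond order 0.27), N9-C1 at 2.16 Å (0.29).

How high is the saddle point, and does one functional settle that? The calculation puts the climb at a barrier of 18.0 kcal/mol at B3LYP-D3(BJ)/def2-SVP in the gas phase, in electronic energy, above the complex of the two partners. Beside it stands a barrier of 22.9 kcal/mol at ωB97M-V/def2-TZVP//B3LYP-D3(BJ)/def2-SVP in the gas phase, in electronic energy, above the complex of the two partners.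

Is this transition state early or late, and by what measure? Early or late is judged here by the bond orders: on average the two forming bonds have come 22% of their way at the transition state (early under 40%, late over 60%), which makes it early; the place on the way, in per cent of the stretch, is a second measure.

N2 still stands between N4 and N9, and C7 is still joined to C1.

What do N4-C7 and N9-C1 show further down the path? At 76% of the stretch of the path in which the bonds change, the electronic energy at B3LYP-D3(BJ)/def2-SVP in the gas phase is 16.3 kcal/mol below the complex of the two partners, with N4-C7 at 1.77 Å (bond order 0.87), N9-C1 at 1.58 Å (0.99).

From the point at 76% of that stretch the energy has 52.6 kcal/mol yet to fall to the minimum at the product end of the path. The calculation gives a reaction energy of -68.9 kcal/mol at B3LYP-D3(BJ)/def2-SVP in the gas phase, in electronic energy, between the minima at the two ends of the path.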